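Which bonds have to be made and broken in `O=[C:7]1[CH2:3][C:6](c2cc(F)cc(F)c2)=[C:4](Cl)[CH2:2][O:9]1>>O=[C:7]=[O:9].Fc1cc(F)cc([C:6](=[CH2:3])[C:4](Cl)=[CH2:2])c1`: C3-C7, C2-O9, or others too?

The step drawn here, read from left to right, is a retro-hetero-Diels-Alder loss of carbon dioxide from a 3,6-dihydro-2-pyranone to a diene.

Two bonds break, C3-C7 and C2-O9. Every connection on the product side already stands in the reactant, and no bond forms between atoms that start apart.

What is the molecule on the left? It is a pyranone with a six-membered ring. From the carbonyl carbon C7, the ring runs through the methylene carbon C3 to C6, across the carbon-carbon double bond to C4, and through the methylene carbon C2 to the ring oxygen O9, which is bonded to C7.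

What stands on the right? There are two molecules. Carbon dioxide has C7 at its centre, with O9 on one side and the carbonyl oxygen of the reactant on the other. The second molecule is an open-chain diene, its four carbons running C3, C6, C4, C2, with methylene ends at C3 and C2.

What becomes of the bonds beside the two that break? O9-C7 rises to a double bond. C3-C6 rises to a double bond, and C4-C2 rises to a double bond. C6-C4 drops to a single bond.

What sits on the carbons of the diene's middle? C6 carries a phenyl ring with fluorine at both meta positions. C4 carries a chlorine atom.

All energies are electronic energies in the gas phase; by reaction energy is meant the difference between the separate, relaxed molecules of the two sides; one set of geometries, optimised at B3LYP-D3(BJ)/def2-SVP, serves both levels.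

The reaction energy of this step is 2.9 kcal/mol at B3LYP-D3(BJ)/def2-SVP, -4.0 kcal/mol at B3LYP-D3(BJ)/def2-TZVP: a shift of -6.9 kcal/mol; the reaction energy's sign turns between the two levels.

Over 492 counted steps of this class, the shift has its median at -6.4 kcal/mol; -7.1 kcal/mol to -5.9 kcal/mol holds eight of ten; this step, one of those counted, lies inside that span.

For a further step in this class, the reaction energy at B3LYP-D3(BJ)/def2-TZVP is estimated as the one at B3LYP-D3(BJ)/def2-SVP less 6.4 kcal/mol, with a margin of 0.7 kcal/mol, that span's farthest reach from its median; the margin is on the shift between the two levels alone, not on how accurate either level is.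

This step by the rule: 2.9 kcal/mol less 6.4 kcal/mol comes to -3.5 kcal/mol; the value computed at B3LYP-D3(BJ)/def2-TZVP is -4.0 kcal/mol, a gap of 0.5 kcal/mol, inside the margin.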